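`C/[N:2]=[C:7](\N)[C:4](=O)[C@@H:5](C)O`

Four atoms make up the ring in which the bonds change here: C4, C5, C7 and N2. Find them in the reaction as drawn: `C/[N:2]=[C:7](\N)[C:4](=O)[C@@H:5](C)O>>C[N:2]1[C:4](=O)[C@@:7]1(N)[C@@H:5](C)O`. Now read the left side with me, atom by atom. N2 carries a methyl group and is double-bonded to C7. C7 carries an amino group and is joined to C4, the carbon of a carbonyl group. C4 is joined to C5, and C5 bears a methyl group and a hydroxyl group. What about the right side? There you find a three-membered ring of N2, C4 and C7, with the carbonyl group still on C4 and the methyl group still on N2. C7 keeps its amino group and now holds C5 as well.

So which bonds must change? Two bonds form and one breaks. C5-C7 forms. C4-N2 forms. C5-C4 breaks. C7-N2 drops to a single bond. Put differently, C5 leaves C4 for C7, while N2 gains a bond to C4. Walk around the ring of four and you meet each of the changing bonds once: C5 to C7, C7 to N2, N2 to C4, C4 to C5.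

That leaves three open questions for you. Where on the path does the transition state lie? How high is it? And do the bonds change together or one after the other?

Two conventions will carry us along the path. Unless something else is named, an energy here is an electronic energy at B3LYP-D3(BJ)/def2-SVP in the gas phase, and a barrier is counted from the minimum at the reactant end of the path. The bond orders are of Wiberg's kind, in the IAO basis and the charges are IAO charges.

Keep three distances in view: the gap between C5 and C7, the gap between C4 and N2, and the length of C5-C4. Where do those atoms stand at this stop on the path? In the calculation, at 25% of the stretch of the path in which the bonds change the electronic energy at B3LYP-D3(BJ)/def2-SVP in the gas phase is 46.6 kcal/mol above the minimum at the reactant end of the path, with C5-C7 at 2.42 Å (bond order 0.01), C4-N2 at 2.04 Å (0.21), C5-C4 at 1.54 Å (0.90).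

Next, look to the top of the climb. Where does the transition state lie? The transition state comes at 65% of the stretch of the path in which the bonds change, and judged by how far the bond changes have come, the transition state is central. How high is it? The climb comes out as an 89.1 kcal/mol barrier in electronic energy above the minimum at the reactant end of the path at B3LYP-D3(BJ)/def2-SVP in the gas phase. Beside that stands a 93.9 kcal/mol barrier in electronic energy above the minimum at the reactant end of the path at ωB97M-V/def2-TZVP//B3LYP-D3(BJ)/def2-SVP in the gas phase.

Now take the two bonds that form. Do they change together or one after the other? Along the path C4-N2 changes before C5-C7. How do the two compare on the path? C4-N2 reaches half of its change at 57% of the stretch of the path in which the bonds change, and C5-C7 reaches half of its change at 76% of that stretch. And the bond that breaks? C5-C4 reaches half of its change at 59% of that stretch. How many stages are there? Along the path the bonds change in one stage.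

Go on past the transition state and look at the same three bonds once more. What is left between C5 and C4, and how close have C5 and C7 come? On the computed path, at 99% of the stretch of the path in which the bonds change the electronic energy at B3LYP-D3(BJ)/def2-SVP in the gas phase is 49.9 kcal/mol above the minimum at the reactant end of the path, with C5-C7 at 1.69 Å (bond order 0.85), C4-N2 at 1.35 Å (1.18), C5-C4 at 2.38 Å (0.01). The point at 99% of that stretch is not the path's end: its energy stands 19.8 kcal/mol above the minimum at the product end of the path. The step carries a reaction energy in electronic energy between the minima at the two ends of the path at B3LYP-D3(BJ)/def2-SVP in the gas phase that comes to 30.1 kcal/mol.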